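What could the forecaster see? It had the drawn structures of the step and the bonds that change in it. No energy, no length and no bond order of the calculation lay before it.

The step as drawn is `CC[C@]1(C(=O)OC)C[C@@H:8]2[N:1]=[N:9][C@H:7]1[CH:3]=[N:5]2>>CC[C@]1(C(=O)OC)C[CH:8]=[N:5][CH:3]=[CH:7]1.[N:9]#[N:1]`.

As drawn, from left to right, this step is a retro-Diels-Alder loss of dinitrogen from the bicyclic adduct of an azine and an alkene.

The structures can be read directly. A bridge of two doubly bonded nitrogen atoms, N1 and N9, spans C7 and C8. C7-N9 and N1-C8 break, and the two nitrogen atoms leave as dinitrogen, so N9-N1 rises to a triple bond. In the ring left behind, C7-C3 rises to a double bond, C8-N5 rises to a double bond, and N5-C3 drops to a single bond. That ring has six atoms, and its quaternary carbon keeps the ethyl and ester groups.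

What should this step look like, going by the structures alone? The forecaster reasoned that the step should be strongly exothermic because dinitrogen was an exceptionally stable fragment. It reasoned that the ring should also gain conjugation. The forecaster expected an early transition state from that release of energy and from the weakness of the two carbon-nitrogen single bonds. The forecaster judged that the extrusion should be facile.

The two breaking bonds were expected to differ. The forecaster reasoned that partial breaking at C7 should be stabilized by delocalization into the N5-C3 pi bond. It thought that the lone pair of N5 would give C8 some stabilization too. The forecaster expected both bonds to be moderately stretched and C7-N9 to be the longer of the two.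

How high is the climb? What follows is electronic energy at ωB97M-V/def2-TZVP on geometries from B3LYP-D3(BJ)/def2-SVP in the gas phase, with each barrier counted from the minimum at the reactant end of the path, wherever nothing else is named. The calculation gives an 11.5 kcal/mol barrier at ωB97M-V/def2-TZVP//B3LYP-D3(BJ)/def2-SVP in the gas phase, in electronic energy, above the minimum at the reactant end of the path. The blind forecast of 22.0 kcal/mol for the barrier in electronic energy above the minimum at the reactant end of the path at ωB97M-V/def2-TZVP//B3LYP-D3(BJ)/def2-SVP in the gas phase turned out 10.5 kcal/mol too high.

Next comes the geometry, taken one bond at a time. On the side of C7, the computed path has C7-N9 at 1.51 Å at the reactant end of the path and then C7-N9 at 1.86 Å at the transition state. The forecast of 2.15 Å for C7-N9 turned out 0.29 Å too long.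

The other end of the bridge comes next, where the path has N1-C8 at 1.51 Å at the reactant end of the path and then N1-C8 at 1.80 Å at the transition state. The forecast of 2.02 Å for N1-C8 turned out 0.22 Å too long. Set side by side, N1-C8 at the transition state, 1.80 Å, is shorter than C7-N9, 1.86 Å.

What do the bonds themselves look like at the saddle point? Bond orders are Wiberg bond orders in the IAO basis and charges are IAO charges, at B3LYP-D3(BJ)/def2-SVP. For the two breaking bonds, the bond order of C7-N9 at the transition state, 0.56, and that of N1-C8, 0.58, are about the same. The departing pair of nitrogen atoms shows N9-N1 with a bond order of 2.34 at the transition state. Within the ring, the optimised structure has C7-C3 with a bond order of 1.25, C8-N5 with a bond order of 1.27 and N5-C3 with a bond order of 1.58.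

And the charges on the departing nitrogen atoms? The calculation assigns a charge of -0.10 e on N9 at the reactant end of the path and a charge of -0.06 e on N9 at the transition state. Its values for the partner atom are a charge of -0.11 e on N1 at the reactant end of the path and a charge of -0.07 e on N1 at the transition state.

Do the two breaking bonds keep one pace? Along the path the bonds change in one stage. Along the path C7-N9 and N1-C8 change together. At the transition state, C7-N9 and N1-C8 are about equally far along, and the computed structure has a synchronicity of 0.96 at the transition state.

Where on the path does the saddle point lie? C7-N9 stands at 41% of its change in bond order at the transition state, and N1-C8 stands at 38% of its change in bond order. The two breaking bonds have made 39% of their change in bond order on average. The blind forecast that the transition state would be early holds: this is an early transition state.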